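`C=[C:8](C)[N:4](C)/[CH:5]=[N:9]/N`

What happens in this step, where a propenyl group passes from one nitrogen to another, and what barrier belongs to it? At the saddle point the reacting atoms C8, N4, C5 and N9 form a ring of four atoms, and the reaction as drawn is `C=[C:8](C)[N:4](C)/[CH:5]=[N:9]/N>>C=[C:8](C)[N:9](N)/[CH:5]=[N:4]/C`. This step is classed by the bonds that change in it: a carbon-nitrogen bond forms, a carbon-nitrogen bond breaks, a carbon-nitrogen single bond becomes a double bond and a carbon-nitrogen double bond becomes a single bond; the other members are steps that start from one molecule, taken from a public data set and computed anew, that share this pattern. The sorting looks at the changing bonds and at which of them share an atom, at nothing beyond in the molecule; the members hold up to 9 non-hydrogen atoms. Let us take the reactant atom by atom. C8 carries a methylene end through a double bond, and it also carries a methyl group; its remaining bond goes to N4. N4 has three single bonds: to C8, to a methyl group and to C5. C5 bears one hydrogen and is joined by a double bond to N9. N9 carries an amino group, a nitrogen with two hydrogens that lies outside the reacting atoms. C5 stands between the two nitrogens N4 and N9, and C8 starts on one of them and ends on the other. The new bond is C8-N9, which forms between the propenyl carbon and the nitrogen bearing the amino group. N4-C8 breaks in the same step. N4-C5 rises to a double bond, and C5-N9 drops to a single bond. In the product `C=[C:8](C)[N:9](N)/[CH:5]=[N:4]/C`, N9 now bears the propenyl group, the amino group and C5, while N4 bears its methyl group and its double bond to C5. In this class one molecule passes through the saddle point; its barriers here are measured from the minimum at the reactant end of the path, at B3LYP-D3(BJ)/def2-SVP, on that level's own geometries and harmonic frequencies, the gas ideal at 1 atm, 298.15 K. Three terms lead from the electronic barrier to the free energy of activation: zero-point energy, thermal enthalpy, and minus the temperature times the entropy, each as a change. This step's barrier: 58.4 kcal/mol in electronic energy, 55.7 kcal/mol in free energy; the correction is -2.7 kcal/mol. A lone molecule gives up neither its translation nor much of its rotation on the way up, so the entropy term stays small: -0.2 kcal/mol. Among 76 steps of this class the correction runs from -3.2 kcal/mol to -0.7 kcal/mol in four cases of five, with -1.8 kcal/mol as its median; the step told here lies inside that range. For a further step of the class: its electronic barrier less 1.8 kcal/mol, margin 1.4 kcal/mol: enough in at least four of five counted steps. For this step the median correction gives 56.6 kcal/mol, the computed barrier 55.7 kcal/mol: a gap of 0.9 kcal/mol, inside the margin.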